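`C[C:6]([CH3:5])=[C:7](C)[C:4](C(F)F)=[O:3]`

C4 is a carbonyl carbon: it is double-bonded to O3 and carries a difluoromethyl group. Next to it stands C7, which bears a methyl group and is double-bonded to C6. C6 carries two methyl groups, and one of them is C5, which holds H5.

The step as drawn is `C[C:6]([CH3:5])=[C:7](C)[C:4](C(F)F)=[O:3]>>C[C:6](=[CH2:5])/[C:7](C)=[C:4](/C(F)F)[OH:3]`.

The step drawn here, read from left to right, is a [1,5] sigmatropic shift of hydrogen from a methyl group, cis to the carbonyl group, to the oxygen of an enone or enal, giving a dienol.

Which bonds change? The H5-O3 bond forms and the H5-C5 bond breaks. C5-C6 rises to a double bond, and so does C7-C4. C6-C7 drops to a single bond, and so does C4-O3.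

What should this cost? The forecaster reasoned that the barrier would come mainly from bending the chain into a ring with a hydrogen shared between carbon and oxygen. It reasoned that partly breaking a strong carbon-hydrogen bond would add to that cost.

Where should the step end? The forecaster argued that a ketone turning into an enol should cost energy because the carbon-oxygen double bond would be worth more than the carbon-carbon double bond gained. It expected the full conjugation of the dienol to give some of that back. The forecaster thought the difluoromethyl group would help the enol form and that relief at the tetrasubstituted alkene of the reactant would help too. The forecaster concluded that the step would still be endothermic.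

How high is the saddle point? The setting, unless another is named: electronic energy, ωB97M-V/def2-TZVP//B3LYP-D3(BJ)/def2-SVP, the gas phase, with a barrier measured from the reactant at its lowest located minimum. The calculation finds a barrier of 29.0 kcal/mol in electronic energy above the reactant at its lowest located minimum at ωB97M-V/def2-TZVP//B3LYP-D3(BJ)/def2-SVP in the gas phase. The blind forecast of 37.0 kcal/mol for the barrier in electronic energy above the reactant at its lowest located minimum at ωB97M-V/def2-TZVP//B3LYP-D3(BJ)/def2-SVP in the gas phase turned out 8.0 kcal/mol too high.

What do the other kinds of energy say? Zero-point energy comes in with a barrier of 26.2 kcal/mol in electronic energy with zero-point energy above the reactant at its lowest located minimum at ωB97M-V/def2-TZVP//B3LYP-D3(BJ)/def2-SVP in the gas phase. Enthalpy brings a barrier of 25.6 kcal/mol in enthalpy above the reactant at its lowest located minimum at ωB97M-V/def2-TZVP//B3LYP-D3(BJ)/def2-SVP in the gas phase.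

The free energy of activation is the gap in Gibbs free energy between the transition state and the reactant, with enthalpy and entropy both counted at a given temperature and pressure.

The harmonic treatment yields a barrier of 27.3 kcal/mol in free energy (harmonic, 1 atm) above the reactant at its lowest located minimum at ωB97M-V/def2-TZVP//B3LYP-D3(BJ)/def2-SVP in the gas phase. The treatment of the low modes after Grimme yields a barrier of 27.0 kcal/mol in free energy (low modes after Grimme, 1 atm) above the reactant at its lowest located minimum at ωB97M-V/def2-TZVP//B3LYP-D3(BJ)/def2-SVP in the gas phase. With the other standard state come a barrier of 27.3 kcal/mol in free energy (harmonic, 1 M) above the reactant at its lowest located minimum at ωB97M-V/def2-TZVP//B3LYP-D3(BJ)/def2-SVP in the gas phase and a barrier of 27.0 kcal/mol in free energy (low modes after Grimme, 1 M) above the reactant at its lowest located minimum at ωB97M-V/def2-TZVP//B3LYP-D3(BJ)/def2-SVP in the gas phase.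

From where is the climb counted? The path itself offers a second start, with a barrier of 29.0 kcal/mol in electronic energy above the minimum at the reactant end of the path at ωB97M-V/def2-TZVP//B3LYP-D3(BJ)/def2-SVP in the gas phase.

Where does the step lead? The path ends with an 8.0 kcal/mol reaction energy in electronic energy between the minima at the two ends of the path at ωB97M-V/def2-TZVP//B3LYP-D3(BJ)/def2-SVP in the gas phase. The two species show an 8.0 kcal/mol reaction energy in electronic energy between the reactant and the product, each at its lowest located minimum at ωB97M-V/def2-TZVP//B3LYP-D3(BJ)/def2-SVP in the gas phase. The geometry method has a 9.5 kcal/mol reaction energy in electronic energy between the minima at the two ends of the path at B3LYP-D3(BJ)/def2-SVP in the gas phase. The blind forecast of 7.0 kcal/mol for the reaction energy in electronic energy between the reactant and the product, each at its lowest located minimum at ωB97M-V/def2-TZVP//B3LYP-D3(BJ)/def2-SVP in the gas phase turned out 1.0 kcal/mol too low, which counts as a hit.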